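On seeing `C/[N:7]=[C:5](\N)[CH:2]=[N+:4]=[N-:9]` beside `C[n:7]1[n:9][n:4][cH:2][c:5]1N`, the forecaster thought of a chain that curls up into a ring. As drawn, the open reactant carries an imine nitrogen N7 with a methyl group, an amino group on C5, and a diazo unit attached through C2, with N4 bearing the formal positive charge and the terminal N9 the formal negative one. In the product the atoms N7, C5, C2, N4 and N9 make up a five-membered ring. Only one bond, N7-N9, forms, and none breaks.

The forecaster reasoned that the lone pair on N7 attacks the terminal nitrogen of the diazo unit. It reasoned that nothing has to be torn apart on the way to the ring. The methyl group was thought to make N7 more nucleophilic, and the amino group was thought to feed electron density into the chain and so to raise the energy of the reactant; the last point is mistaken, as this amidine resonance stabilises the reactant. The forecaster judged the diazo terminus to be a good acceptor, so that the two ends should want to join. The forecaster concluded that the step should run strongly downhill, since a stabilised ring would replace a high-energy dipole. From this the forecaster inferred that the transition state should look like the reactant, with a long contact between the two nitrogen ends. The barrier was expected to be low, since the forecaster assumed that some conjugation would be given up before the stabilisation of the ring takes over; that inference is mistaken, as such a loss adds to a barrier.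

The geometry of the saddle point comes first. In the optimised structure the reacting atoms form a ring of five atoms, with a single imaginary frequency of 198i cm-1 and N7-N9 at 2.26 Å at the transition state. On this distance, the forecast of 2.15 Å for N7-N9 was 0.11 Å too short, which counts as a hit. For scale, the closed ring has N7-N9 at 1.36 Å at the product end of the path.

The next question is how far the electrons have moved at that point; the charges are IAO charges and the bond orders are of Wiberg's kind, in the IAO basis, at B3LYP-D3(BJ)/def2-SVP. The new contact carries a bond order of 0.30 for N7-N9 at the transition state, and N7-N9 has made 22% of its change in bond order. Around the ring the calculation finds a bond order of 1.61 for N7-C5, a bond order of 1.11 for C5-C2 and a bond order of 2.18 for N9-N4. In the calculation, along the path the bonds change in one stage. The attacking nitrogen goes from a charge of -0.39 e on N7 at the reactant end of the path to a charge of -0.33 e on N7 at the transition state. Its partner goes from a charge of -0.09 e on N9 at the reactant end of the path to a charge of -0.06 e on N9 at the transition state. As to where the saddle point lies along the path, the blind forecast that the transition state would be early holds: the saddle point is early.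

The energies remain, and what follows is electronic energy at ωB97M-V/def2-TZVP on geometries from B3LYP-D3(BJ)/def2-SVP in the gas phase wherever nothing else is named, with each barrier counted from the minimum at the reactant end of the path. Ring closure comes with a -19.4 kcal/mol reaction energy in electronic energy between the minima at the two ends of the path at ωB97M-V/def2-TZVP//B3LYP-D3(BJ)/def2-SVP in the gas phase. The climb to the saddle point is computed as a 10.6 kcal/mol barrier in electronic energy above the minimum at the reactant end of the path at ωB97M-V/def2-TZVP//B3LYP-D3(BJ)/def2-SVP in the gas phase. The blind forecast of 8.0 kcal/mol for the barrier in electronic energy above the minimum at the reactant end of the path at ωB97M-V/def2-TZVP//B3LYP-D3(BJ)/def2-SVP in the gas phase was 2.6 kcal/mol too low.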